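`C=C/[CH:9]=[N+:1](/C)[O-:7].C1[CH:6]=[CH:5]1>>C=C[C@@H:9]1[N:1](C)[O:7][C@H:5]2C[C@@H:6]12`

`C/[N+:1]([O-:7])=[CH:9]/C#N.C1[CH:6]=[CH:5]1>>C[N:1]1[O:7][C@H:5]2C[C@H:6]2[C@@H:9]1C#N`

Each of the two reactions drawn here, read from left to right, is a 1,3-dipolar cycloaddition of a nitrone to an alkene.

In the vinyl member and the cyano member alike, the alkene is the same cyclopropene, a three-membered carbon ring whose double bond is C6-C5 and whose third atom is a methylene group. The nitrone in each has C9 double-bonded to N1, which carries a methyl group and a formal positive charge; O7, bonded to N1, carries the formal negative charge. Two bonds form, C9-C6 and O7-C5, and no bond breaks as drawn. C9-N1 drops to a single bond, and C6-C5 drops to a single bond. The one group that is changed stands directly on C9, an atom that gains a bond: a vinyl group in the vinyl member, a cyano group in the cyano member. Each product has a neutral five-membered ring of C9, N1, O7, C5 and C6, fused at C5-C6 to the retained three-membered ring, with the changed group on C9.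

Each structure is the one optimised at B3LYP-D3(BJ)/def2-SVP, whatever the level of its energy; the two barriers have the same kind of zero: the separated molecules; every barrier below is an electronic energy in the gas phase; at 1.0 kcal/mol or less a gap counts as too close to call. The barriers at B3LYP/def2-SVP are 12.8 kcal/mol for the vinyl member and 10.6 kcal/mol for the cyano member; the cyano member's is the lower by 2.2 kcal/mol. The vinyl member comes to a barrier of 5.5 kcal/mol at B3LYP-D3(BJ)/def2-SVP, the cyano member to one of 3.6 kcal/mol, a gap of 1.9 kcal/mol with the cyano member as the lower. The barriers move by -7.3 kcal/mol for the vinyl member and by -7.0 kcal/mol for the cyano member between B3LYP/def2-SVP and B3LYP-D3(BJ)/def2-SVP: the gap (the cyano member's barrier less the vinyl member's) goes from -2.2 kcal/mol to -1.9 kcal/mol and so moves by 0.3 kcal/mol. Across 161 counted pairs of 208 reactions in this class, a single barrier moves by a median of 8.5 kcal/mol, the gap of a pair by a median of 0.6 kcal/mol, signs left aside; eight of ten gaps stay within 1.1 kcal/mol; 95 of the pairs have a gap that is called at B3LYP/def2-SVP: at B3LYP-D3(BJ)/def2-SVP the order is kept in 84 of these, turned round in none and too close to call in 11; this pair is one of those counted. Where a further pair of the class comes in, the estimate of the gap at B3LYP-D3(BJ)/def2-SVP is the gap at B3LYP/def2-SVP, to within 1.1 kcal/mol in eight cases of ten; a single barrier is another matter: its median move, 8.5 kcal/mol, is at least twice the gap's, 0.6 kcal/mol; the 1.1 kcal/mol comes from the spread of the gaps' moves and says nothing of the error of either level. Worked on this pair: a move of 0.3 kcal/mol, within the allowance of 1.1 kcal/mol; and the order stands: the lower barrier is the cyano member's at B3LYP/def2-SVP and at B3LYP-D3(BJ)/def2-SVP.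

How often such an estimate holds was counted on some computed cases of the class; for further cases it may hold less often.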